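Begin with what the forecaster could see, and what it could not: it had the structures, the bonds that change, the level, the medium and the question put to it, and it had no number of the calculation. The reaction as drawn runs `C/[N:4]=[N+:2](\C)[N-:8]C(=O)C(F)(F)F.CC(C)[C:3]#[CH:7]>>CC(C)[C:3]1=[CH:7][N:8](C(=O)C(F)(F)F)[N:2](C)[N:4]1C`. As drawn, from left to right, this step is a 1,3-dipolar cycloaddition of an azimine to an alkyne. Partner A is `C/[N:4]=[N+:2](\C)[N-:8]C(=O)C(F)(F)F`, which bears N2, N4 and N8, and partner B is `[CH:7]#[C:3]C(C)C`, which bears C3 and C7.

What can you read off the drawing? N8 carries the formal negative charge and the trifluoroacetyl group, N2 carries the formal positive charge and a methyl group, and N4 carries the other methyl group. On the alkyne, C3 bears the isopropyl group and C7 bears the hydrogen. Two bonds form, N4-C3 and N8-C7. The product is a five-membered ring.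

Which end should reach its partner closest? The forecaster reasoned that N8 should be the more nucleophilic end, and that it should also be the more open one, mistaking N4 for a doubly substituted end when N4, like N8, bears just one group besides N2. It expected C7 to be the more accessible carbon, and it thought the isopropyl group should make C3 the harder target. The forecaster concluded that N8-C7 should be clearly the shorter distance at the transition state, with N4-C3 trailing and stretched further by the isopropyl group and the methyl group on N4.

How high should the barrier be? The forecaster reasoned that a bent chain should reach the shape of the ring cheaply, which should keep the barrier down, and that the acyl group should temper the nucleophilicity of N8. And the look of the transition state? The forecaster reasoned that forming two carbon-nitrogen bonds should release a great deal of energy, and that this should place the saddle point early, with long forming bonds.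

Now to the calculation. Take the bond at the substituted carbon: the optimised saddle point has N4-C3 at 2.15 Å at the transition state. The forecast of 2.45 Å for N4-C3 was 0.30 Å too long. And the bond at the terminal carbon? The same structure has N8-C7 at 2.15 Å. The forecast of 2.15 Å for N8-C7 was exactly right, which counts as a hit. And in the ring itself? The closed ring has N4-C3 at 1.40 Å at the product end of the path and N8-C7 at 1.43 Å.

Now turn to the bond orders. Bond orders are Wiberg bond orders in the IAO basis and charges are IAO charges, at B3LYP-D3(BJ)/def2-SVP. The saddle point has a bond order of 0.35 for N4-C3 at the transition state and a bond order of 0.31 for N8-C7. In the chain of partner A you read a bond order of 1.35 for N4-N2, and in the alkyne you read a bond order of 2.45 for C3-C7. How much of the change has happened at that point? N4-C3 stands at 31% of its change in bond order, and N8-C7 stands at 30% of its change in bond order. On average the two forming bonds stand at 31% of their change in bond order. The blind forecast that the transition state would be early holds: the saddle point is early. At the transition state, N4-C3 and N8-C7 are about equally far along, with a synchronicity of 0.98 at the transition state. Along the path N4-C3 and N8-C7 change together, and the path runs in one stage. How much charge has crossed between the partners? Partner B has given up 0.03 e of charge at the transition state, and partner A has taken up 0.03 e of charge at the transition state.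

Now the energies. The level is ωB97M-V/def2-TZVP//B3LYP-D3(BJ)/def2-SVP in the gas phase and the energies are given in electronic energy, unless something else is named; a barrier is counted from the complex of the two partners. Which pair of frontier orbitals lies closer? The gap from the HOMO of partner A to the LUMO of partner B at B3LYP-D3(BJ)/def2-SVP, 7.9 eV, is larger than the gap from the HOMO of partner B to the LUMO of partner A at B3LYP-D3(BJ)/def2-SVP, 4.7 eV. What does it cost to bend the two partners into their shape at the saddle point, and what comes back? The 10.9 kcal/mol of electronic energy to distort partner A, the 11.5 kcal/mol of electronic energy to distort partner B and the electronic interaction energy of -16.6 kcal/mol between them add up to the barrier of 5.8 kcal/mol in electronic energy above the separated molecules at B3LYP-D3(BJ)/def2-SVP in the gas phase. The whole step comes with a reaction energy of -46.8 kcal/mol in electronic energy between the minima at the two ends of the path at ωB97M-V/def2-TZVP//B3LYP-D3(BJ)/def2-SVP in the gas phase. And the barrier itself? The calculation gives a barrier in electronic energy above the complex of the two partners at ωB97M-V/def2-TZVP//B3LYP-D3(BJ)/def2-SVP in the gas phase that comes to 20.2 kcal/mol. The blind forecast of 13.5 kcal/mol for the barrier in electronic energy above the complex of the two partners at ωB97M-V/def2-TZVP//B3LYP-D3(BJ)/def2-SVP in the gas phase was 6.7 kcal/mol too low.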